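What could the forecaster see, and what was hidden from it? It saw the two drawn molecules, the product and the bonds that change, and it saw no energy, no length and no bond order. The drawings themselves say a good deal. To name the molecules, partner A is `C=[C:7]=[CH:8][CH2:1]O`, which bears C1, H1, C7 and C8, and partner B is `[CH2:3]=[CH:6]N`, which bears C3 and C6. The whole reaction is `N[CH:6]=[CH2:3].C=[C:7]=[CH:8][CH2:1]O>>C=[C:7](/[CH:8]=[CH:1]\O)[CH:6](N)[CH3:3]`. H1 starts on C1, the carbon that also bears the hydroxyl group. C7 is the middle carbon of the cumulated pair of double bonds. C6 carries the amino group, and C3 is the methylene end beside it. Going to the product, C1-H1 breaks, C3-H1 forms and C6-C7 forms. The reacting atoms C1, H1, C3, C6, C7 and C8 close a ring of six atoms at the transition state.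

How did the forecaster get from there to a barrier? The forecaster reasoned that both molecules were rich in electrons, so that neither would pull charge from the other. It expected the hydrogen shift and the carbon-carbon bond to go in one ring-shaped event without a polar push, and it thought that this would cost what thermal reactions of this kind between unactivated molecules cost. The forecaster argued that some features would keep the cost from going beyond that. It expected the emerging conjugated dienol to stabilise the transition state. It thought that the hydroxyl group on C1 would weaken the bond to H1, and that the amino group on C6 would steady positive character there. For the geometry, the forecaster pictured the hydrogen roughly midway between its two carbons. It expected H1 to stay somewhat closer to C1 than to C3. The forecaster concluded that the transition state would be central.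

What has to be known first? Where the hydrogen sits at the saddle point. On the receiving side, the optimised structure has a C3-H1 distance of 1.35 Å at the transition state, and the forecast of 1.42 Å for C3-H1 was 0.07 Å too long, which counts as a hit. On the giving side, the same structure shows a C1-H1 distance of 1.43 Å, against a C1-H1 distance of 1.10 Å at the reactant end of the path. The blind forecast of 1.35 Å for C1-H1 at the transition state was 0.08 Å too short, which counts as a hit. Even so, the guess that H1 would stay closer to C1 than to C3 does not hold: it sits closer to C3.

And the carbon-carbon contact? The calculation places a C6-C7 distance of 2.50 Å, to be set beside a C6-C7 distance of 1.52 Å at the product end of the path. What moves in the mode that crosses the saddle? The structure has a single imaginary frequency of 1312i cm-1. Within that mode, of the stretching of the three forming and breaking bonds in the imaginary mode, C3-H1 makes up 50%, and of the stretching of the three forming and breaking bonds in the imaginary mode, C1-H1 makes up 49%. For the third bond, of the stretching of the three forming and breaking bonds in the imaginary mode, C6-C7 makes up 1%.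

Lengths alone do not say how far a bond has changed, so a scale is needed: bond orders are Wiberg bond orders in the IAO basis and charges are IAO charges, at B3LYP-D3(BJ)/def2-SVP. On that scale, C3-H1 stands at 52% of its change in bond order at the transition state, and C1-H1 stands at 56% of its change in bond order. For the carbon-carbon bond, C6-C7 stands at 25% of its change in bond order. Over all three, the three forming and breaking bonds have made 44% of their change in bond order on average. On the place of the saddle point along the way, the blind forecast that the transition state would be central holds: this is a central transition state.

Does charge pass between the molecules? In the computed charges, partner B has given up 0.09 e of charge at the transition state. The orbital energies can be asked which direction lies closer, and the gap from the HOMO of partner A to the LUMO of partner B at B3LYP-D3(BJ)/def2-SVP, 8.2 eV, is larger than the gap from the HOMO of partner B to the LUMO of partner A at B3LYP-D3(BJ)/def2-SVP, 5.6 eV.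

Now the energy, which needs its convention stated: the level is ωB97M-V/def2-TZVP//B3LYP-D3(BJ)/def2-SVP in the gas phase and the energies are given in electronic energy, unless something else is named; a barrier is counted from the separated molecules. Which molecule pays for reaching the saddle-point shape? The answer of the calculation is that the electronic distortion energy of partner B at B3LYP-D3(BJ)/def2-SVP in the gas phase, 9.6 kcal/mol, is smaller than that of partner A, 40.2 kcal/mol. Against these costs stands an electronic interaction energy of -24.7 kcal/mol between the two distorted partners at the transition state at B3LYP-D3(BJ)/def2-SVP in the gas phase. For the bookkeeping, the 40.2 kcal/mol of electronic energy to distort partner A, the 9.6 kcal/mol of electronic energy to distort partner B and the electronic interaction energy of -24.7 kcal/mol between them add up to the barrier of 25.1 kcal/mol in electronic energy above the separated molecules at B3LYP-D3(BJ)/def2-SVP in the gas phase. What remains to be known is the height on the energy scale that the forecast addressed. There the climb comes out as a barrier in electronic energy above the separated molecules at ωB97M-V/def2-TZVP//B3LYP-D3(BJ)/def2-SVP in the gas phase that comes to 35.2 kcal/mol. The blind forecast of 30.0 kcal/mol for the barrier in electronic energy above the separated molecules at ωB97M-V/def2-TZVP//B3LYP-D3(BJ)/def2-SVP in the gas phase was 5.2 kcal/mol too low.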